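Bonds to make and break, read off the drawing `CC(=O)/[CH:2]=[N+:5](\C)[CH2-:8].C[N:9]=[CH2:7]>>CC(=O)[C@@H:2]1[N:5](C)[CH2:8][N:9](C)[CH2:7]1`: C2-C7 forms, C8-N9 forms, and C2-N5 and C7-N9 each drop to a single bond. The drawing asks for no bond to break outright. As drawn, from left to right, this step is a 1,3-dipolar cycloaddition of an azomethine ylide to an imine. As a synthetic chemist I start with what each molecule brings. In `[CH2-:8]/[N+:5](C)=[CH:2]/C(C)=O`, C2 carries the carbonyl group, N5 carries a methyl group and the formal plus charge, and the methylene end C8 carries the formal minus charge. The other molecule, `[CH2:7]=[N:9]C`, has a methyl group on N9 and a methylene end at C7. C2 joins C7 and C8 joins N9, so the stretch C2, N5, C8 is tied at both ends to the imine. The product `CC(=O)[C@H]1CN(C)CN1C` has a five-membered ring with two nitrogens in it.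

The saddle point, an exo one with the carbonyl group s-cis to the C2-N5 double bond, and the minima on both sides were optimised at B3LYP-D3(BJ)/def2-SVP. Every other level here is a single point on those geometries. Two plain questions are open. How high is the barrier at each level, and how far does the energy balance of the step differ from level to level?

The setting, unless another is named: electronic energy, B3LYP-D3(BJ)/def2-SVP, the gas phase, with a barrier measured from the separated molecules. The calculation gives a barrier of 1.4 kcal/mol at B3LYP-D3(BJ)/def2-SVP in the gas phase, in electronic energy, above the separated molecules. For the whole step, the energy balance is a reaction energy of -46.0 kcal/mol at B3LYP-D3(BJ)/def2-SVP in the gas phase, in electronic energy, between the separate, relaxed molecules of the two sides. The two molecules also have a complex on the path, and that offers a second place to count from. The count from there comes out as a barrier of 10.1 kcal/mol at B3LYP-D3(BJ)/def2-SVP in the gas phase, in electronic energy, above the complex of the two partners. Counted from the complex of the two partners the barrier in electronic energy at B3LYP-D3(BJ)/def2-SVP in the gas phase is 8.7 kcal/mol higher than counted from the separated molecules. One caution: in a basis of this size each partner borrows the other's basis functions once the two are close, which lowers the complex and the transition state by a few kcal/mol against the separated molecules (basis-set superposition).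

Now for the single points. What does M06-2X/6-31G(d) make of the climb? Here the answer is a barrier of 1.4 kcal/mol at M06-2X/6-31G(d)//B3LYP-D3(BJ)/def2-SVP in the gas phase, in electronic energy, above the separated molecules. In electronic energy in the gas phase, the change from B3LYP-D3(BJ)/def2-SVP to M06-2X/6-31G(d)//B3LYP-D3(BJ)/def2-SVP moves the barrier, counted from the separated molecules, by 0.0 kcal/mol: the two values count as about the same. Counted from the complex, the figure is a barrier of 7.6 kcal/mol at M06-2X/6-31G(d)//B3LYP-D3(BJ)/def2-SVP in the gas phase, in electronic energy, above the complex of the two partners. The energy balance of the step comes to a reaction energy of -54.5 kcal/mol at M06-2X/6-31G(d)//B3LYP-D3(BJ)/def2-SVP in the gas phase, in electronic energy, between the separate, relaxed molecules of the two sides.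

The remaining level is ωB97X-D/def2-SVP, and the same two questions go to it. For the climb, the calculation has a barrier of 2.8 kcal/mol at ωB97X-D/def2-SVP//B3LYP-D3(BJ)/def2-SVP in the gas phase, in electronic energy, above the separated molecules. The energy balance of the step stands at a reaction energy of -57.1 kcal/mol at ωB97X-D/def2-SVP//B3LYP-D3(BJ)/def2-SVP in the gas phase, in electronic energy, between the separate, relaxed molecules of the two sides. Set beside the geometry's own level, in electronic energy in the gas phase, the change from B3LYP-D3(BJ)/def2-SVP to ωB97X-D/def2-SVP//B3LYP-D3(BJ)/def2-SVP raises the barrier, counted from the separated molecules, by 1.4 kcal/mol.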